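`Fc1ccc([CH:2]=[O+:8][BH3-:9])cc1`

Start with the bonds that have to be made and broken, H9-C2 and B9-H9, in the reaction as drawn: `Fc1ccc([CH:2]=[O+:8][BH3-:9])cc1>>Fc1ccc([CH2:2][O:8][BH2:9])cc1`. The step drawn here, read from left to right, is a hydride shift from boron to carbon in the Lewis adduct of a borane and a carbonyl compound.

The reactant is one molecule, with the carbonyl part and the boron part already joined through O8. At one end stands a benzene ring of six carbons, with a fluorine on the ring carbon para to the carbon that bears C2. C2 is the aldehyde carbon: it carries that ring, one hydrogen and a double bond to O8. O8 has three bonds, the double bond to C2 and a single bond to B9, and is drawn with a formal positive charge. B9 has four bonds, one to O8 and three to hydrogen, and is drawn with a formal negative charge. One of those three hydrogens is H9. The chain linking the two reacting atoms runs B9, O8, C2, and H9 starts at one end of that chain and finishes at the other.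

B9-H9 breaks and H9-C2 forms, and C2-O8 drops to a single bond. B9-O8 is drawn as a single bond on both sides of the arrow. The ring and its fluorine stand apart from these changes as drawn. In the product, C2 now bears two hydrogens, the former H9 among them, and O8 has two single bonds and a neutral drawing. B9 now bears two hydrogens and O8, three bonds in all, and is drawn neutral as well.

Electronic energies in the gas phase, barriers from the reactant at its lowest located minimum; both levels on geometries from B3LYP-D3(BJ)/def2-SVP. From B3LYP-D3(BJ)/def2-SVP to ωB97M-V/def2-TZVP this step's barrier goes from 15.8 kcal/mol to 13.7 kcal/mol: by -2.1 kcal/mol. Over 120 steps of the class, computed alike, that change has a median of -1.8 kcal/mol; its middle eight tenths run from -2.6 kcal/mol to -0.8 kcal/mol: this step lies inside that span. Add the class's median to a barrier at B3LYP-D3(BJ)/def2-SVP: in eight of ten or more of these steps the sum lay within 1.0 kcal/mol of the barrier at ωB97M-V/def2-TZVP; on a next step of the class allow for as much. This step's own sum, 14.0 kcal/mol, misses its barrier at ωB97M-V/def2-TZVP by 0.3 kcal/mol: within the allowance; without the median added the miss is 2.1 kcal/mol; this step is itself among the 120 steps counted.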